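Let us put on the board what the forecaster could see, and what it could see nothing of. It had the two drawn structures, the reactant `NC(N)(C[CH:6]=[CH2:3])[C:1](O)([OH:7])[OH:8]` and the product `NC(N)(C[CH:6]([OH:7])[CH3:3])[C:1](O)=[O:8]`, the list of bonds that change, and the method. It had no energy, no geometry and no bond order.

We read the drawing ourselves. In the reactant C1 carries three hydroxyl groups, among them O7 and O8, and O8 carries H8. Two carbons away along the chain sits the alkene, C6 and the terminal C3. Between the two pictures C3-H8 forms and C6-O7 forms. O8-H8 breaks and C1-O7 breaks. In the product C1-O8 rises to a double bond, the carbonyl of a carboxylic acid, and C6-C3 drops to a single bond. The reacting atoms C1, O7, C6, C3, H8 and O8 close a ring of six at the saddle point.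

Now the forecast. The forecaster reasoned that the alkene has nothing on it to help the addition. It thought that O7 would be a poor leaving group, with only the hydrogen inside the molecule to assist. It also argued that C1 would have to flatten while the pi bond of the alkene is used up. From these points it expected the cost usual for a cyclic addition of a polar bond to a simple alkene. On the position, the forecaster reasoned that the release of energy should keep the transition state from being late. It thought that the heavy atoms would have to reorganise before the carbonyl pays anything back, so it expected a central transition state. It pictured C1-O7 as stretched well beyond an ordinary single bond. It expected H8 to be roughly shared between O8 and C3.

We turn to the calculation, geometry before energy. The saddle point has C3-H8 at 1.23 Å and C6-O7 at 2.07 Å and O8-H8 at 1.46 Å and C1-O7 at 1.55 Å at the transition state. To ask how far each bond has come we need a convention: charges are IAO charges and bond orders are Wiberg bond orders in the IAO basis, at B3LYP-D3(BJ)/def2-SVP on the data set's geometries. On the two bonds to hydrogen: O8-H8 has made 69% of its change in bond order at the transition state, and C3-H8 has made 62% of its change in bond order. On the two bonds to O7: C1-O7 has made 28% of its change in bond order, and C6-O7 has made 34% of its change in bond order. Setting hydrogen against oxygen on the breaking side, the bond order of C1-O7 at the transition state, 0.72, is larger than that of O8-H8, 0.26. On the forming side, the bond order of C6-O7 at the transition state, 0.33, is smaller than that of C3-H8, 0.59. For the ring as a whole, the four forming and breaking bonds have made 48% of their change in bond order on average at the transition state, and the calculation gives a synchronicity of 0.76 at the transition state. The charges there show -0.46 e on C3 at the transition state and 0.12 e on C6.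

Now we need energies, and here too a convention: the level is B3LYP-D3/TZVP in the gas phase and the energies are given in electronic energy, unless something else is named; a barrier is counted from the reactant as the data set optimised it on its own. The saddle point and the energies, at B3LYP-D3/TZVP, come from the RGD1 data set, which assigned the saddle point to this reaction with a trained classifier and reports no path followed from it at a DFT level; ours, on the data set's geometries, are the bond orders and charges, at B3LYP-D3(BJ)/def2-SVP. For the climb the calculation gives a 49.6 kcal/mol barrier in electronic energy at B3LYP-D3/TZVP in the gas phase (above the reactant as the data set optimised it on its own). Between the two sides it gives a -17.9 kcal/mol reaction energy in electronic energy at B3LYP-D3/TZVP in the gas phase (between the molecules of the two sides, each as the data set optimised it on its own). For the way back it gives a reverse barrier in electronic energy at B3LYP-D3/TZVP in the gas phase (above the product as the data set optimised it on its own) that comes to 67.5 kcal/mol.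

That leaves the verdicts, item by item. On the position of the saddle point: the blind forecast that the transition state would be central holds: the saddle point is central. On the bond from oxygen to hydrogen: the blind forecast of 1.25 Å for O8-H8 at the transition state was 0.21 Å too short. On the bond from C1 to the departing oxygen: the forecast of 1.95 Å for C1-O7 was 0.40 Å too long. On the height of the climb: the blind forecast of 36.0 kcal/mol for the barrier in electronic energy at B3LYP-D3/TZVP in the gas phase (above the reactant as the data set optimised it on its own) was 13.6 kcal/mol too low.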